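The bonds to be made and broken stand in the labelled reaction `C[C:8](C)=[CH:7][CH2:2][S@:1](C)=[N:5]C(=O)C1CC1>>C[C:8](C)([CH:7]=[CH2:2])[N:5](C(=O)C1CC1)[S:1]C`: C8-N5 forms and C2-S1 breaks. As drawn, from left to right, this step is a [2,3] rearrangement of an allyl sulfilimine to an N-allyl sulfenamide. In the reactant, S1 has three partners as drawn: the methylene carbon C2, a methyl group and N5. The configuration at S1 is specified in the drawing of the reactant, and the product is drawn with no such specification at sulfur. N5 bears a cyclopropanecarbonyl group, whose carbonyl carbon is joined to a three-membered ring of carbon atoms. C2 is joined to C7, a carbon with one hydrogen, and C7 is double-bonded to C8, which bears two methyl groups. C7-C2 rises to a double bond and C8-C7 drops to a single bond. The sulfur-nitrogen link is drawn double in the reactant and single in the product. In the product, C8 is bonded to N5, C7 and two methyl groups, and C7 and C2 make up a terminal vinyl group. N5 has three partners there: C8, the carbonyl carbon and S1, and S1 has two, N5 and a methyl group. The structures are the gas-phase ones throughout, and a solvent model is laid on them in single-point calculations; a barrier is counted from the reactant at its lowest located minimum; the level is B3LYP-D3(BJ)/def2-SVP throughout, and the kind of energy is electronic. In a conductor-like polarizable continuum model of acetonitrile this step's barrier is 17.6 kcal/mol; in the SMD (solvation model based on density) continuum model of acetonitrile it is 17.7 kcal/mol, and the shift is +0.1 kcal/mol. Looking at all 43 counted steps of this class, the median shift of the barrier is -0.7 kcal/mol; eight of ten lie between -0.8 kcal/mol and -0.4 kcal/mol; this step is one of the counted; it lies above that span. Turning to a further step of this class, its barrier in the conductor-like model of acetonitrile less 0.7 kcal/mol stands for the one in the SMD model of acetonitrile, the margin being 0.3 kcal/mol, the span's greatest distance from the median; the margin is as wide as the shift scatters in the class and says nothing of a model's accuracy. This step's barrier by the rule is 17.6 kcal/mol less 0.7 kcal/mol, which is 16.9 kcal/mol; the barrier computed in the SMD model of acetonitrile is 17.7 kcal/mol; the gap, 0.8 kcal/mol, lies outside the margin; the barrier in the conductor-like model of acetonitrile, left as it is, lies 0.1 kcal/mol from the value computed in the SMD model of acetonitrile: nearer than the rule's estimate. On the same geometries the more reliable ωB97M-V/def2-TZVP puts this step's gas-phase barrier 10.6 kcal/mol higher than B3LYP-D3(BJ)/def2-SVP does.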